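`FC(F)(F)[C:6]1=[C:1](C(F)(F)F)[C@:5]2(c3ccccc3Cl)O[C@H:3]1[CH:2]=[CH:8]2`

Trifluoromethyl groups sit on C1 and C6, next to the reacting atoms C5 and C3; C5 itself carries an ortho-chlorophenyl group and C3 a single hydrogen, while C2 and C8 carry one hydrogen each: `FC(F)(F)[C:6]1=[C:1](C(F)(F)F)[C@:5]2(c3ccccc3Cl)O[C@H:3]1[CH:2]=[CH:8]2>>FC(F)(F)[c:6]1[c:1](C(F)(F)F)[c:5](-c2ccccc2Cl)o[cH:3]1.[CH:8]#[CH:2]`. The step drawn here, read from left to right, is a retro-Diels-Alder loss of an alkyne from a 7-oxanorbornadiene to a furan. On the left stands one molecule, `FC(F)(F)[C:6]1=[C:1](C(F)(F)F)[C@@:5]2(c3ccccc3Cl)[CH:8]=[CH:2][C@@H:3]1O2`, a bicycle in which a six-membered carbon ring is spanned by a one-atom oxygen bridge. C3 and C5 are its two bridgehead carbons, and two unsaturated two-carbon bridges link them, C1-C6 on one side and C2-C8 on the other. Both bridgeheads are stereocentres as drawn, and neither product has one. On the right stand two molecules. One is `FC(F)(F)[c:6]1[cH:3]o[c:5](-c2ccccc2Cl)[c:1]1C(F)(F)F`, a furan with a five-membered ring whose oxygen is the former bridge oxygen. The other is `[CH:8]#[CH:2]`, ethyne, whose two carbons are C2 and C8. Two bonds break, C5-C8 and C3-C2, and each of them runs from a bridgehead to the bridge that carries only hydrogen. No bond appears between atoms that were unbonded on the left. Between atoms already bonded, the drawn bond types change. C5-C1 rises to a double bond inside the furan ring, and C6-C3 rises to a double bond inside that ring as well. C1-C6 drops to a single bond between the two carbons that bear the trifluoromethyl groups. C2-C8 rises from a double to a triple bond. A single level serves throughout, B3LYP-D3(BJ)/def2-SVP in the gas phase, for geometries and harmonic frequencies too; a reaction energy here is the product side's energy less the reactant side's, taken between the separate, relaxed molecules of the two sides; throughout this class one molecule becomes two; free energies are for ideal gases at 298.15 K, each species at 1 atm. This step has an electronic reaction energy of 13.3 kcal/mol; in free energy it stands at -1.8 kcal/mol: a correction of -15.1 kcal/mol. -12.7 kcal/mol is the entropy term by itself: splitting one molecule into two trades vibration for translation and rotation; zero-point energy and thermal enthalpy make up the other -2.4 kcal/mol of the correction. Taking every class together, over 8,144 computed steps in which one molecule becomes two, none larger than 24 non-hydrogen atoms, the middle one of the corrections is -15.1 kcal/mol; four in five stay between -17.1 kcal/mol and -13.3 kcal/mol; without a class to go by, the estimate is the electronic reaction energy less 15.1 kcal/mol, give or take 2.0 kcal/mol. The margin is too narrow for some kinds of splitting, though, which take off about 18 kcal/mol. In this one class 242 steps are counted: median correction -15.6 kcal/mol, four fifths of them between -17.3 kcal/mol and -14.8 kcal/mol; this step's own correction lies inside that range. With the class known, take 15.6 kcal/mol off a further step's electronic reaction energy to get the one in free energy, with a margin of 1.7 kcal/mol (how far that range reaches from its median); such a margin covers the correction alone and says nothing of how accurate either reaction energy is. On this step the rule by the count of molecules gives -1.8 kcal/mol, which is the computed value to the tenth. The class's rule yields 13.3 kcal/mol less 15.6 kcal/mol, that is -2.3 kcal/mol, and leaves 0.5 kcal/mol to the computed -1.8 kcal/mol: inside the class's margin of 1.7 kcal/mol; the nearer estimate is the coarser one.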